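`C/[CH:5]=[CH:3]/[CH:7]=[CH:6]\[C:10](C(=O)C(F)(F)F)=[C:8]=[O:1]`

A: Look at the groups first. C5 carries a methyl group and stands at the far end of the chain. C8 is the central carbon of a ketene, bonded to O1 and to C10, and C10 carries the trifluoroacetyl group. The step as drawn is `C/[CH:5]=[CH:3]/[CH:7]=[CH:6]\[C:10](C(=O)C(F)(F)F)=[C:8]=[O:1]>>C[C@H:5]1[CH:3]=[CH:7][CH:6]=[C:10](C(=O)C(F)(F)F)[C:8]1=[O:1]`.

B: What do you call it?

A: The step drawn here, read from left to right, is a six-electron ring closure of a dienylketene to a cyclohexa-2,4-dienone.

B: Then what has to change in the bonds?

A: C8-C5 forms, and that is the one new bond between atoms that were apart. The product ring holds six atoms: C5, C3, C7, C6, C10 and C8. C10-C6 rises to a double bond, and C7-C3 rises to a double bond. C8-C10, C6-C7 and C3-C5 each drop to a single bond.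

B: So the methyl-bearing end meets the ketene carbon. How close are they at the saddle point?

A: The optimised structure has a C8-C5 distance of 2.14 Å at the transition state, set against a C8-C5 distance of 1.53 Å at the product end of the path.

B: How far has the bonding come at that geometry? And which way do the charges on the two ring-closing atoms move?

A: To fix the terms, charges are IAO charges and bond orders are Wiberg bond orders in the IAO basis, at B3LYP-D3(BJ)/def2-SVP. The new link stands at a bond order of 0.32 for C8-C5 at the transition state, and C8-C5 has made 32% of its change in bond order. C8 has 0.48 e on C8 at the reactant end of the path and 0.39 e on C8 at the transition state. C5 has -0.11 e on C5 at the reactant end of the path and -0.15 e on C5 at the transition state.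

B: And the bonds around the ring?

A: Two of them stand at a bond order of 1.20 for C10-C6 and a bond order of 1.26 for C7-C3. The other three stand at a bond order of 1.34 for C8-C10, a bond order of 1.60 for C6-C7 and a bond order of 1.53 for C3-C5.

B: Where between reactant and product does that place the structure, and what does the path look like?

A: In the calculation, the saddle point is early, and the path has a single stage.

B: How high is the climb?

A: For the energies, the level is ωB97M-V/def2-TZVP//B3LYP-D3(BJ)/def2-SVP in the gas phase and the energies are given in electronic energy, unless something else is named; a barrier is counted from the minimum at the reactant end of the path. The ring closure needs a barrier in electronic energy above the minimum at the reactant end of the path at ωB97M-V/def2-TZVP//B3LYP-D3(BJ)/def2-SVP in the gas phase that comes to 11.1 kcal/mol.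

B: And where does the step end?

A: The cyclohexadienone lies at the end of a reaction energy in electronic energy between the minima at the two ends of the path at ωB97M-V/def2-TZVP//B3LYP-D3(BJ)/def2-SVP in the gas phase that comes to -21.2 kcal/mol.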